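Begin with what is drawn, since nothing else can be trusted yet: `C1CCC1C(Nc1cc(c(OCC=C)cc1)C[CH:4]=[CH2:1])=O.[N+:8](#[C:7]c1ccc(F)cc1)[O-:3]>>[N:8]1[O:3][C@@H:4]([CH2:1][C:7]=1c1ccc(F)cc1)Cc1cc(NC(=O)C2CCC2)ccc1OCC=C`. On the left, the substrate carries an alkene made of C4 and the terminal methylene carbon C1. C4 bears a methylene link to the benzene ring. The fluorophenyl nitrile oxide supplies the chain C7, N8 and O3. On the right, the bonds C1-C7 and C4-O3 have formed. The product carries a new five-membered ring. The allyl ether and the cyclobutane amide are drawn alike on both sides. This is a cycloaddition of a nitrile oxide to a terminal alkene.

What can be inferred from this drawing? The forecaster was shown the structures, the bonds that change, the method and what was asked, and no number. The forecaster reasoned that the alkene was unactivated. It judged that neither frontier orbital interaction would be especially strong. The forecaster argued that nitrile oxides should be reactive nevertheless. It assumed that dispersion and polar contacts would hold the partners together before reaction. Part of that binding should be lost at the organized transition state, and that loss should add to the barrier. For the two new bonds, the forecaster reasoned that carbon-carbon bonding should supply much of the driving force. It argued that the oxygen would have to approach the substituted carbon C4. It expected C1-C7 to be the shorter contact and C4-O3 the looser one.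

A sceptic next asks what kind of number can test all this. Both energies and geometries rest on a neural network potential named OrbMol v2. The potential approximates ωB97M-V with def2-TZVPD. A small network taught on like steps at the potential's target DFT level corrected both geometries and energies. Before any energy is weighed, its terms must be plain: the zero is the partners' complex, in gas-phase electronic energy.

How large is the barrier? The computation returns an 18.9 kcal/mol barrier. The blind guess of 15.0 kcal/mol for the barrier lies 3.9 kcal/mol under the calculated value. Just one starting conformer and arrangement of the partners was followed.

The balance between the two sides is the next thing to know, and here the step has a reaction energy of -42.5 kcal/mol between the path's two minima.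

How far have the bonds changed at the transition state? For that question, charges and Wiberg bond orders stem from GFN2-xTB. The forming bonds appear with a bond order of 0.27 for C1-C7 in the transition state and a bond order of 0.18 for C4-O3. The same structure has a bond order of 1.69 for C4-C1, a bond order of 2.06 for C7-N8 and a bond order of 1.39 for N8-O3.

Has charge moved between the partners? In the computed structure, the substrate has given up electron density at the saddle point, and the fluorophenyl nitrile oxide has taken up electron density at the saddle point.

Lengths need a yardstick, and the product offers one, with C1-C7 measuring 1.51 Å in the path's last minimum and C4-O3 measuring 1.45 Å in the path's last minimum.

What, then, do the two contacts measure at the saddle point? The carbon-carbon contact comes with a C1-C7 distance of 2.17 Å at the transition state. The guess of 2.24 Å for C1-C7 is 0.07 Å longer than the calculated value.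

The carbon-oxygen contact remains to be asked about. The optimised structure shows C4-O3 measuring 2.30 Å at the transition state. The guess of 2.40 Å for C4-O3 is 0.10 Å longer than the calculated value.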